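Notes to self on the ring opening of `C[N@@+:6]12C(O)=[N:5][C@@H:9]1[CH-:2]2` to `C[n:6]1c(O)[n:5][cH:9][cH:2]1`. What the forecaster could see: the two drawn structures, the list of bonds that change, and the question asked. What it could not see: any energy, any length, any bond order from the calculation.

Reading the drawing. N6 bears the methyl group and a formal positive charge, and C2 next to it bears a formal negative charge. N6, C9 and C2 make a three-membered ring. N6, the hydroxy-bearing carbon, N5 and C9 make a four-membered ring. The two rings share N6-C9, and N6-C9 breaks. What is left is one five-membered ring, drawn neutral, with the methyl group still on N6.

Now the forecast, kept short. The forecaster reasoned that cutting the shared bond opens both small rings at once and cancels the formal charges. It reasoned that the electrons needed to steady the separating atoms already sit on C2 and in the amidine unit, so that no reorganisation would have to come before the bond gives way. The forecaster concluded that the reactant should be only a shallow minimum and that the climb out of it should be very small. The shared bond was expected to need only a limited stretch from an ordinary single-bond length to reach the saddle point. The forecaster pictured the ring as not yet flattened at that point, and it thought that the carbon-carbon bond would not yet have shortened. To the forecaster the transition state should therefore be early.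

On to the computed geometry, starting with the breaking bond. The optimised path has an N6-C9 distance of 1.51 Å at the reactant end of the path and an N6-C9 distance of 1.87 Å at the transition state. The forecast of 1.85 Å for N6-C9 came out 0.02 Å too short, which counts as a hit.

Next question: how far have the electrons moved at that stretch? A convention before the values: the bond orders are of Wiberg's kind, in the IAO basis and the charges are IAO charges, at B3LYP-D3(BJ)/def2-SVP. At the saddle point the calculation finds an N6-C9 bond order of 0.32 at the transition state and a C2-C9 bond order of 1.24. The two bonds to nitrogen alongside show a C9-N5 bond order of 1.12 and an N6-C2 bond order of 0.81. As a share of the way, N6-C9 has made 67% of its change in bond order. Also worth noting that along the path the bonds change in one stage. On where the saddle point lies along the path, the blind forecast that the transition state would be early does not hold: the transition state is late.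

The charges on the two atoms that part, for later reference. C9 carries a charge of 0.11 e on C9 at the reactant end of the path and a charge of 0.23 e on C9 at the transition state. N6 carries a charge of -0.07 e on N6 at the reactant end of the path and a charge of -0.15 e on N6 at the transition state.

Energies come at the end of these notes. Convention: unless something else is named, an energy here is an electronic energy at ωB97M-V/def2-TZVP on geometries from B3LYP-D3(BJ)/def2-SVP in the gas phase, and a barrier is counted from the minimum at the reactant end of the path. From one end of the path to the other the computation yields a reaction energy of -110.9 kcal/mol in electronic energy between the minima at the two ends of the path at ωB97M-V/def2-TZVP//B3LYP-D3(BJ)/def2-SVP in the gas phase. The height of the step is a barrier in electronic energy above the minimum at the reactant end of the path at ωB97M-V/def2-TZVP//B3LYP-D3(BJ)/def2-SVP in the gas phase that comes to 13.3 kcal/mol. The blind forecast of 5.0 kcal/mol for the barrier in electronic energy above the minimum at the reactant end of the path at ωB97M-V/def2-TZVP//B3LYP-D3(BJ)/def2-SVP in the gas phase came out 8.3 kcal/mol too low.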